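`CC(=O)[CH:3]=[N+:7]=[N-:1].FC(F)[C:8]#[CH:4]>>CC(=O)[C@H:3]1[N:7]=[N:1][C:8](C(F)F)=[CH:4]1`

`CN(C)C(=O)[CH:3]=[N+:7]=[N-:1].FC(F)[C:8]#[CH:4]>>CN(C)C(=O)[C@H:3]1[N:7]=[N:1][C:8](C(F)F)=[CH:4]1`

Taken from left to right as drawn, the one reaction is a 1,3-dipolar cycloaddition of a diazo compound to an alkyne and so is the other.

The acetyl member and the dimethylcarbamoyl member share one partner on the left-hand side: an alkyne with a hydrogen on C4 and a difluoromethyl group on C8. The second partner, in each member, is a diazo compound in which C3 is joined to N7, with N1 at the end of the chain; N7 bears a positive and N1 a negative formal charge. The right-hand side of each member is one molecule, with a five-membered ring of C3, N7, N1, C8 and C4. That ring holds two bonds absent from the left-hand side, C3-C4 and N1-C8. The C3-N7 bond drops to a single bond, and C4-C8, triple on the left-hand side, is a double bond on the right-hand side. The formal charges on N7 and N1 are gone. The one group changed is the group on C3: acetyl in the acetyl member, dimethylcarbamoyl in the dimethylcarbamoyl member. On both sides this group is bonded directly to C3, an atom whose bonds change. Within that group, the methyl group of the one member and the dimethylamino group of the other stand on the carbonyl carbon, which is next to C3.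

What is compared throughout is the electronic reaction energy at B3LYP-D3(BJ)/def2-SVP; the same structures, those optimised in the gas phase, are used in both media; a difference of 1.0 kcal/mol or less is too close to call; above that, the lower reaction energy is the more negative or less positive one; for both members the reaction energy is taken between the separate, relaxed molecules of the two sides, right-hand side less left-hand side.

The reaction energies in the gas phase are -49.7 kcal/mol (the acetyl member) and -52.9 kcal/mol (the dimethylcarbamoyl member), so that the dimethylcarbamoyl member lies 3.2 kcal/mol lower.

The acetyl member's reaction energy in a conductor-like polarizable continuum model of toluene amounts to -49.4 kcal/mol, the dimethylcarbamoyl member's to -52.3 kcal/mol, so that the dimethylcarbamoyl member lies 2.9 kcal/mol lower.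

The difference, the dimethylcarbamoyl member's reaction energy less the acetyl member's, is what a formal exchange would cost or give: the dimethylcarbamoyl member's reaction forwards together with the acetyl member's backwards.

As the medium changes, the acetyl member's reaction energy shifts by +0.3 kcal/mol, the dimethylcarbamoyl member's by +0.6 kcal/mol; the difference between the two changes by 0.3 kcal/mol, from -3.2 kcal/mol to -2.9 kcal/mol.

Within the class (329 counted pairs from 315 reactions), the median shift of a reaction energy is 0.5 kcal/mol in size, the median change of a difference 0.3 kcal/mol; eight in ten differences change by 0.8 kcal/mol or less; of 261 pairs with a lower member in the gas phase, that member is still the lower in the conductor-like model of toluene in 241, the other one in none, and the call is too close in 20; this pair is part of that count.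

For a pair of the class that was not counted, the difference in the gas phase serves as the estimate in the conductor-like model of toluene, to within 0.8 kcal/mol eight times out of ten; the ranking is kept in 241 of 261 ranked pairs; one reaction energy alone shifts by 0.5 kcal/mol in the median, more than the 0.3 kcal/mol of a difference but short of double; the counts compare one setting with the other and give no verdict on the continuum model.

The rule, applied to this pair, misses by 0.3 kcal/mol, within the 0.8 kcal/mol allowed; and the dimethylcarbamoyl member keeps the lower reaction energy from the gas phase to the conductor-like model of toluene.

How often such an estimate holds was counted on some computed cases of the class; for further cases it may hold less often.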